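The bonds to make and break carry their atom labels in `O[C@H:7]1[CH2:3]N[C@H:9]1[CH:5]=[O:4]>>O[CH:7]=[CH:3]N[CH:9]=[CH:5][OH:4]`. The steps classed with this one are steps that start from one molecule, taken from two public data sets and computed anew; they share one pattern of bonds with it: a hydrogen-oxygen bond forms, a carbon-carbon bond breaks, a carbon-hydrogen bond breaks, two carbon-carbon single bonds become double bonds and a carbon-oxygen double bond becomes a single bond. The sorting looks at the changing bonds and at which of them share an atom, at nothing beyond in the molecule; the members hold up to 10 non-hydrogen atoms.

The reactant `[O:4]=[CH:5][C@@H:9]1N[CH2:3][C@@H:7]1O` is a four-membered ring of three carbons and one nitrogen. C7 carries a hydroxyl group and one hydrogen. C3 is the methylene carbon of the ring, bonded to the ring nitrogen and carrying H3 and one further hydrogen. C9 stands on the other side of the nitrogen, bears one hydrogen and carries the formyl group, whose carbon is C5 and whose oxygen is O4. C7 and C9 are ring carbons bonded to each other, and both are stereocentres. C3-H3 breaks and O4-H3 forms, which hands H3 from the ring carbon C3 to the formyl oxygen. C7-C9 breaks, which opens the ring. C7-C3 rises to a double bond, C9-C5 rises to a double bond, and C5-O4 drops to a single bond. At the saddle point the reacting atoms form a ring of six atoms: C3, H3, O4, C5, C9 and C7. The product `O[CH:7]=[CH:3]N[CH:9]=[CH:5][OH:4]` is an open chain with the nitrogen in its middle, a carbon-carbon double bond on each side of it and a hydroxyl group at each end, O4 now bearing the former H3.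

Geometries from B3LYP-D3(BJ)/def2-SVP; on them electronic energies in the gas phase, barriers from the minimum at the reactant end of the path. 54.6 kcal/mol at M06-2X/def2-TZVP, 55.4 kcal/mol at ωB97M-V/def2-TZVP: this step's barrier moves by +0.8 kcal/mol between the two. The class's own record, 32 steps computed alike: a median move of +2.1 kcal/mol, eight of ten from +1.1 kcal/mol to +2.7 kcal/mol: this step lies under the lower end of that span. Take the barrier at M06-2X/def2-TZVP of a next step computed alike and add the median of its class; the barrier at ωB97M-V/def2-TZVP should lie within 1.0 kcal/mol of that: in the class itself that held for eight of ten or more of the steps. Left as it stands, this step's 54.6 kcal/mol at M06-2X/def2-TZVP lies 0.8 kcal/mol from its barrier at ωB97M-V/def2-TZVP; with the median added the sum reads 56.7 kcal/mol and misses by 1.3 kcal/mol: outside the allowance; on this step the median added makes the miss larger, not smaller. The 32 steps counted include this step.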